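In `O=[S@:9]1[O:5][CH2:4][CH:2]=[CH:8][C@@H:7]1C1CCCC1>>O=[S:9]=[O:5].C1CCC(/[CH:7]=[CH:8]\[CH:2]=[CH2:4])C1`, the bonds that have to break are C7-S9 and C4-O5. The step drawn here, read from left to right, is a retro-hetero-Diels-Alder loss of sulfur dioxide from a sultine to a diene. The reactant is a six-membered ring whose atoms run S9, O5, C4, C2, C8, C7. S9 carries a second oxygen outside the ring by a double bond and is a stereocentre as drawn; C7 is the other stereocentre. C4 is a methylene group between O5 and C2. C2 and C8 share the one carbon-carbon double bond of the ring. C7 bears one hydrogen and a cyclopentyl group. The product side holds two molecules. One is sulfur dioxide, in which S9 holds O5 and the second oxygen, each by a double bond; O5-S9 rises to a double bond. The other is an open-chain diene with the carbons in the sequence C4, C2, C8, C7, a methylene end at C4 and the cyclopentyl group on C7. In this diene C7-C8 rises to a double bond, C2-C4 rises to a double bond, and C8-C2 drops to a single bond. The C7-C8 double bond is drawn cis, with the cyclopentyl group and C2 on the same side. Both levels are run on one set of geometries, from B3LYP-D3(BJ)/def2-SVP; a reaction energy is the difference between the separate, relaxed molecules of the two sides; the comparison is of electronic energies in the gas phase. For this step the calculation gives a reaction energy of 16.0 kcal/mol at B3LYP-D3(BJ)/def2-SVP and of 4.4 kcal/mol at B3LYP-D3(BJ)/def2-TZVP; that is a shift of -11.6 kcal/mol. For this class (326 counted steps), the same change of level shifts the reaction energy by -10.8 kcal/mol in the median, by -11.6 kcal/mol to -10.1 kcal/mol in eight of ten; this step, one of those counted, lies at the lower end of that span. As to a further step of the class, the class's rule gives its reaction energy at B3LYP-D3(BJ)/def2-TZVP as the one at B3LYP-D3(BJ)/def2-SVP less 10.8 kcal/mol, usually to within 0.8 kcal/mol (how far the span above reaches from its median); such a margin covers the move from one level to the other and says nothing of the error left at the second. Applied to this step, the rule turns 16.0 kcal/mol into 5.2 kcal/mol (less 10.8 kcal/mol), where B3LYP-D3(BJ)/def2-TZVP gives 4.4 kcal/mol, 0.8 kcal/mol away, inside the margin.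

How often such an estimate holds was counted on some computed cases of the class; for further cases it may hold less often.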